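Take this step and look at the sulfur: `O=[S@:1](C1CCC1)[O:4][CH2:6][CH:8]=[CH2:3]>>O=[S@@:1](C1CCC1)([CH2:3][CH:8]=[CH2:6])=[O:4]`. What sits on S1? You find an oxo oxygen, a cyclobutyl group and O4, and O4 carries the allyl chain: the methylene C6, then the alkene carbon C8, then the terminal methylene C3. As drawn, from left to right, this step is a [2,3] rearrangement of an allyl sulfinate to an allyl sulfone. Which bonds change between the two drawings? C6-O4 breaks and C3-S1 forms. What becomes of the carbon chain? C8-C6 rises to a double bond and C3-C8 drops to a single bond. In the sulfone, C6 is the terminal methylene and C3 is the methylene bonded to sulfur. And O4? Its sole partner in the sulfone is S1, and O4-S1 rises to a double bond. Count the neighbours of S1 and you get three in the sulfinate and four in the sulfone, where two oxo oxygens, the cyclobutyl group and C3 surround it. At the saddle point, the reacting atoms S1, O4, C6, C8 and C3 form a ring of five atoms. Barriers are heights above the reactant at its lowest located minimum; a solvent model enters by single points alone, on the geometries optimised in the gas phase; the level is B3LYP-D3(BJ)/def2-SVP throughout, and the kind of energy is electronic. This step's barrier stands at 37.5 kcal/mol in the gas phase and at 33.2 kcal/mol in a conductor-like polarizable continuum model of acetonitrile, a shift of -4.3 kcal/mol with the change of medium. Looking at all 96 counted steps of this class, eight of ten shifts lie from -4.4 kcal/mol to -2.5 kcal/mol, around a median of -3.2 kcal/mol; this step belongs to those counted and lies within that span. When a further step of the class is taken up, the estimate of the barrier in the conductor-like model of acetonitrile is the value in the gas phase less 3.2 kcal/mol, the margin being 1.2 kcal/mol, the span's greatest distance from the median; the margin is on the shift alone, not on how true the continuum model is. Carried out on this step, the rule gives 37.5 kcal/mol less 3.2 kcal/mol, that is 34.3 kcal/mol; the calculation in the conductor-like model of acetonitrile gives 33.2 kcal/mol, and that leaves 1.1 kcal/mol, inside the margin; without the 3.2 kcal/mol of the rule the gap is 4.3 kcal/mol.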